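Picture yourself with nothing but two drawings and a list of bonds. That was the forecaster's position: it saw the reactant `C[CH:5]1C[C:8]1(O)[CH:4](N)[C:3](=O)O`, the product `C[CH:5](C/[C:8](O)=[CH:4]/N)[C:3](=O)O`, the bonds that change, and the kind of calculation asked for. What did it not see? Any energy, any length, any bond order from the calculation.

Read the drawings yourself. The reactant holds a ring of three carbons. C8 is one of them and bears the hydroxyl group; C5 is another and bears the methyl group. Outside the ring, C4 hangs on C8, carries the amino group, and is joined to the carboxyl carbon C3. In the product the ring is gone. C8-C5 breaks, C4-C3 breaks, and C5-C3 forms, so the carboxyl group ends up on the carbon with the methyl group. C8-C4 rises to a double bond.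

How did the forecaster get from there to numbers? The forecaster reasoned that the carboxyl group shifts while the electrons of the ring bond swing over to make the new double bond. It thought that opening the ring should pay back energy. The forecaster argued that the carboxyl carbon would nevertheless have to pass through a bridged arrangement bound partly to both C4 and C5, and that such a shift in a neutral molecule should be costly. In the forecaster's view the hydroxyl, amino and methyl groups could help but would leave the basic cost standing. A high barrier was therefore expected.

And the geometry? The forecaster pictured the carboxyl carbon about midway between C4 and C5, with the new bond to C5 expected to be still long. The ring bond was expected to be stretched but still uncleaved, since the forecaster thought its breaking should supply the electrons for the double bond. With making and breaking both pictured as partway done, the forecaster concluded that the transition state would be central.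

Now to the calculation, and geometry comes before energy. The reacting atoms form a ring of four atoms at the saddle point. Where does the carboxyl carbon stand relative to C5? The optimised structure has a C5-C3 distance of 1.95 Å at the transition state. The forecast of 2.20 Å for C5-C3 is 0.25 Å longer than the calculated value. For scale, the finished bond shows a C5-C3 distance of 1.52 Å at the product end of the path.

Next the ring bond. It starts from a C8-C5 distance of 1.49 Å at the reactant end of the path, and the saddle point shows a C8-C5 distance of 2.11 Å at the transition state. On this length, the forecast of 2.05 Å for C8-C5 is 0.06 Å shorter than the calculated value and counts as a hit.

What about the bond that lets the carboxyl group go? In the calculation it has a C4-C3 distance of 1.58 Å, against a C4-C3 distance of 1.53 Å at the reactant end of the path. So at the saddle point the carboxyl carbon lies nearer to C4 than to C5, rather than about midway as the forecaster pictured.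

How far has each bond come? A word on conventions: charges are IAO charges and bond orders are Wiberg bond orders in the IAO basis, at B3LYP-D3(BJ)/def2-SVP. By that count, C5-C3 stands at 56% of its change in bond order at the transition state, and C8-C5 stands at 77% of its change in bond order. For the third bond, C4-C3 stands at 11% of its change in bond order. As for the sequence, along the path C8-C5 changes before C4-C3, and along the path C4-C3 lags behind C5-C3. The three forming and breaking bonds have made 48% of their change in bond order on average at the transition state. Regarding the place of the saddle point on the path, the blind forecast that the transition state would be central holds: the saddle point is central.

You can also follow the charges on the two carbons of the opening ring bond. C5 carries -0.11 e on C5 at the reactant end of the path and -0.22 e on C5 at the transition state. C8 carries 0.21 e on C8 at the reactant end of the path and 0.39 e on C8 at the transition state.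

Only the energies remain, and they need their convention: unless something else is named, an energy here is an electronic energy at M06-2X/def2-TZVP on geometries from B3LYP-D3(BJ)/def2-SVP in the gas phase, and a barrier is counted from the minimum at the reactant end of the path. Across the whole step the calculation finds a reaction energy in electronic energy between the minima at the two ends of the path at M06-2X/def2-TZVP//B3LYP-D3(BJ)/def2-SVP in the gas phase that comes to -6.8 kcal/mol. How high is the climb? It comes out as a barrier of 69.2 kcal/mol in electronic energy above the minimum at the reactant end of the path at M06-2X/def2-TZVP//B3LYP-D3(BJ)/def2-SVP in the gas phase. Here the blind forecast of 48.0 kcal/mol for the barrier in electronic energy above the minimum at the reactant end of the path at M06-2X/def2-TZVP//B3LYP-D3(BJ)/def2-SVP in the gas phase lies 21.2 kcal/mol under the calculated value.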